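What sits on the reacting atoms? The step as drawn is `O=S(=O)(c1ccccc1)[C:2]([CH:5]=[CH2:1])=[CH2:3].FC[CH:6]=[O:4]>>O=S(=O)(c1ccccc1)[C:2]1=[CH:5][CH2:1][O:4][C@@H:6](CF)[CH2:3]1`. C2 bears the phenylsulfonyl group and is bonded to C3 and C5, while C1 and C3 are the two methylene ends. C6 is the aldehyde carbon, and it carries the fluoromethyl group. Two bonds form, C3-C6 and C1-O4, and a ring of six atoms closes in the product. C2-C5 rises to a double bond, and C3-C2, C5-C1 and C6-O4 each drop to a single bond. As drawn, from left to right, this step is a hetero-Diels-Alder reaction of a diene with a heterodienophile.

How high should the climb be? The forecaster reasoned that the fluoromethyl group would make C6 more electrophilic and lower the barrier. The forecaster judged that the step should be sluggish without a catalyst, with the oxygen end a poor partner for C1. Still, the forecaster concluded that this sluggishness should outweigh the help. And how much energy should come free? The forecaster reasoned that trading two pi bonds for two sigma bonds should release energy. It expected less release than an all-carbon ring closure would give, with a strong carbonyl pi bond and little conjugation gained at the new ring alkene.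

Before any number can mean anything, its terms have to be fixed. Unless the sentence names something else, read every energy as electronic energy at ωB97M-V/def2-TZVP on geometries from B3LYP-D3(BJ)/def2-SVP in the gas phase and every barrier as measured from the separated molecules. What, then, is the height of the saddle point? The calculation gives a 21.6 kcal/mol barrier above the separated molecules, in electronic energy at ωB97M-V/def2-TZVP//B3LYP-D3(BJ)/def2-SVP in the gas phase. On the height of that climb, the blind forecast of 27.0 kcal/mol for the barrier in electronic energy above the separated molecules at ωB97M-V/def2-TZVP//B3LYP-D3(BJ)/def2-SVP in the gas phase came out 5.4 kcal/mol too high.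

Does the kind of energy matter? Next comes a 23.8 kcal/mol barrier above the separated molecules, in electronic energy with zero-point energy at ωB97M-V/def2-TZVP//B3LYP-D3(BJ)/def2-SVP in the gas phase. Enthalpy brings a 22.8 kcal/mol barrier above the separated molecules, in enthalpy at ωB97M-V/def2-TZVP//B3LYP-D3(BJ)/def2-SVP in the gas phase. The free-energy count stands at a 37.5 kcal/mol barrier above the separated molecules, in free energy (harmonic, 1 atm) at ωB97M-V/def2-TZVP//B3LYP-D3(BJ)/def2-SVP in the gas phase. But how are the soft vibrations to be handled? The treatment of low modes after Grimme gives each vibration an entropy between that of a harmonic oscillator and that of a free rotor, and the softer the vibration, the nearer to the rotor, while zero-point energy and enthalpy stay harmonic. That treatment yields a 38.0 kcal/mol barrier above the separated molecules, in free energy (low modes after Grimme, 1 atm) at ωB97M-V/def2-TZVP//B3LYP-D3(BJ)/def2-SVP in the gas phase. With the other standard state, the harmonic treatment has a 35.6 kcal/mol barrier above the separated molecules, in free energy (harmonic, 1 M) at ωB97M-V/def2-TZVP//B3LYP-D3(BJ)/def2-SVP in the gas phase. The low-mode treatment there has a 36.1 kcal/mol barrier above the separated molecules, in free energy (low modes after Grimme, 1 M) at ωB97M-V/def2-TZVP//B3LYP-D3(BJ)/def2-SVP in the gas phase.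

All of these count from the separated molecules. From where else can the climb be counted? The two partners also form a complex, and that is a second starting point. From it, the climb comes out as a 26.0 kcal/mol barrier above the complex of the two partners, in electronic energy at ωB97M-V/def2-TZVP//B3LYP-D3(BJ)/def2-SVP in the gas phase. In free energy the same complex gives a 31.7 kcal/mol barrier above the complex of the two partners, in free energy (harmonic, 1 atm) at ωB97M-V/def2-TZVP//B3LYP-D3(BJ)/def2-SVP in the gas phase. How far apart do the two zeros lie? Counted from the complex of the two partners the barrier in electronic energy at B3LYP-D3(BJ)/def2-SVP in the gas phase is 6.2 kcal/mol higher than counted from the separated molecules. The depth of the complex is no sharp number here: in a double-zeta basis close partners borrow each other's basis functions, and that lowers both the complex and the transition state by a few kcal/mol against the separated molecules.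

Where does the step lead? The path ends with a reaction energy that comes to -30.1 kcal/mol between the minima at the two ends of the path, in electronic energy at ωB97M-V/def2-TZVP//B3LYP-D3(BJ)/def2-SVP in the gas phase. The calculation also has a reaction energy that comes to -28.3 kcal/mol between the minima at the two ends of the path, in electronic energy at B3LYP-D3(BJ)/def2-SVP in the gas phase. The separated molecules give a reaction energy that comes to -34.6 kcal/mol between the separate, relaxed molecules of the two sides, in electronic energy at ωB97M-V/def2-TZVP//B3LYP-D3(BJ)/def2-SVP in the gas phase. The blind forecast of -18.0 kcal/mol for the reaction energy in electronic energy between the separate, relaxed molecules of the two sides at ωB97M-V/def2-TZVP//B3LYP-D3(BJ)/def2-SVP in the gas phase came out 16.6 kcal/mol too high.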